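`CO[C@:5]12[CH:1]=[CH:10][C@H:4]([O:2][C:7]1=O)[CH:9]=[C:6]2C(F)(F)F>>CO[c:5]1[cH:1][cH:10][cH:4][cH:9][c:6]1C(F)(F)F.O=[C:7]=[O:2]`

`CO[C@@:5]12[CH:1]=[CH:10][C@@H:4]([O:2][C:7]1=O)[CH:9]=[C:6]2SC>>CO[c:5]1[cH:1][cH:10][cH:4][cH:9][c:6]1SC.O=[C:7]=[O:2]`

One class holds both reactions shown: taken from left to right as drawn, either one is a retro-Diels-Alder loss of carbon dioxide from the bicyclic adduct of a 2-pyrone and an alkyne.

In the trifluoromethyl member and the methylthio member alike, the left-hand side is one bridged bicyclic molecule and the right-hand side is two molecules, a substituted benzene and carbon dioxide. The bridgeheads of the left-hand molecule are C5, which carries a methoxy group, and C4, which carries a hydrogen. Three two-atom bridges join them: C1-C10 and C6-C9, each a carbon-carbon double bond, and C7-O2, a ring ester with its carbonyl carbon C7 on C5 and its ring oxygen O2 on C4. On the right-hand side, C7 and O2 belong to carbon dioxide, and the six carbons C5, C1, C10, C4, C9 and C6 make up the benzene ring. Two bonds break: C5-C7 and C4-O2. C7-O2 rises to a double bond in carbon dioxide. C5-C1, C5-C6, C10-C4 and C4-C9, single on the left, gain double-bond character as ring bonds of the benzene. C1-C10 and C6-C9 are double on the left and ring bonds of the benzene on the right. The one group that is changed stands on C6: trifluoromethyl in the trifluoromethyl member, methylthio in the methylthio member. On the left, C6 is one end of the C6-C9 double bond and is joined to bridgehead C5, the atom that loses C7, so the group stands next to an atom with a breaking bond. On the right, the group stands on the benzene ring at C6, beside C5 and its methoxy group.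

One definition serves both members: right-hand side less left-hand side, taken between the separate, relaxed molecules of the two sides; neither the kind of energy nor the medium changes: each number is an electronic reaction energy in the gas phase; reaction energies are ranked with their signs, the more negative being the lower, and not ranked at 1.0 kcal/mol or less apart; the same structures, those optimised at B3LYP-D3(BJ)/def2-SVP, are used at both levels.

Taken at B3LYP/def2-SVP, the reaction energy is -61.2 kcal/mol in the trifluoromethyl member's case and -56.6 kcal/mol in the methylthio member's; the trifluoromethyl member's reaction energy is the lower of the two, by 4.6 kcal/mol.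

At B3LYP-D3(BJ)/def2-SVP, -55.0 kcal/mol is computed as the reaction energy of the trifluoromethyl member, -50.1 kcal/mol as that of the methylthio member: a difference of 4.9 kcal/mol, and the trifluoromethyl member lies lower.

The difference, the methylthio member's reaction energy less the trifluoromethyl member's, is itself a reaction energy: that of a formal exchange, the methylthio member's reaction run forwards and the trifluoromethyl member's run backwards.

On going from B3LYP/def2-SVP to B3LYP-D3(BJ)/def2-SVP the reaction energy of the trifluoromethyl member shifts by +6.2 kcal/mol, the one of the methylthio member by +6.5 kcal/mol; the difference between the two changes by 0.3 kcal/mol, from +4.6 kcal/mol to +4.9 kcal/mol.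

The count for this class covers 329 pairs built from 247 reactions: 0.2 kcal/mol is the median size of a difference's change, 5.8 kcal/mol that of a reaction energy's shift; in eight pairs out of ten the change is 0.4 kcal/mol or less; a lower member is named at B3LYP/def2-SVP in 251 pairs; at B3LYP-D3(BJ)/def2-SVP that member stays lower in 239, gives way in none, and the call is too close in 12; this pair is one of the pairs counted for the class.

If a further pair from the class is to be judged, the difference at B3LYP/def2-SVP serves as the estimate at B3LYP-D3(BJ)/def2-SVP, to within 0.4 kcal/mol eight times out of ten; the ranking is kept in 239 of 251 ranked pairs; single reaction energies are shifted at least twice as much, 5.8 kcal/mol against 0.2 kcal/mol in the median; whether either level is right in itself, these counts do not say.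

In this pair the difference changes by 0.3 kcal/mol, within the rule's 0.4 kcal/mol; and the trifluoromethyl member keeps the lower reaction energy from B3LYP/def2-SVP to B3LYP-D3(BJ)/def2-SVP.

How often such an estimate holds was counted on some computed cases of the class; for further cases it may hold less often.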